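`Cl[C:6]#[N+:1][N-:4]c1ccccc1.FC(F)(F)[C:8]#[N:5]`

The ring in which the bonds change holds five atoms, C6, N1, N4, C8 and N5, and it is closed in the step `Cl[C:6]#[N+:1][N-:4]c1ccccc1.FC(F)(F)[C:8]#[N:5]>>FC(F)(F)[c:8]1[n:4](-c2ccccc2)[n:1][c:6](Cl)[n:5]1`. As drawn, from left to right, this step is a 1,3-dipolar cycloaddition of a nitrile imine to a nitrile. Partner A is `Cl[C:6]#[N+:1][N-:4]c1ccccc1`, which bears N1, N4 and C6, and partner B is `[N:5]#[C:8]C(F)(F)F`, which bears N5 and C8. In partner A a three-atom chain runs from C6 through N1 to N4, with a formal positive charge on N1 and a formal negative charge on N4. A chlorine atom sits on C6 and a phenyl group on N4, at the two ends of the chain. In partner B the trifluoromethyl group sits on C8, and N5 is the open end of the cyano group. Joining the ends of the chain to these two atoms takes two new bonds, C6-N5 and N4-C8. Each end of the chain carries a substituent, and so does C8, whereas N5 carries none. How long are the two new contacts at the saddle point, how far has each come, and how is charge shared between the partners there?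

The optimised saddle point has lengths of 2.24 Å for C6-N5 and 2.27 Å for N4-C8 at the transition state. The finished ring has C6-N5 measuring 1.35 Å at the product end of the path and N4-C8 measuring 1.36 Å. The bond orders are of Wiberg's kind, in the IAO basis and the charges are IAO charges, at B3LYP-D3(BJ)/def2-SVP. On this scale the saddle point carries a bond order of 0.21 for C6-N5 at the transition state and a bond order of 0.20 for N4-C8. The two forming bonds have made 15% of their change in bond order on average, and at the transition state, C6-N5 and N4-C8 are about equally far along. The bonds already present in the ring carry a bond order of 1.40 for N1-N4 at the transition state, a bond order of 2.01 for C6-N1 and a bond order of 2.66 for N5-C8. The saddle point is early, and along the path the bonds change in one stage. Between the partners, partner A has given up 0.10 e of charge at the transition state, and partner B has taken up 0.10 e of charge at the transition state.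

How high is this saddle point, and where does the step end? Barriers are counted from the separated molecules; unless something else is named they are given in electronic energy, in the gas phase, at ωB97M-V/def2-TZVP//B3LYP-D3(BJ)/def2-SVP. The calculation gives a 3.2 kcal/mol barrier in electronic energy above the separated molecules at ωB97M-V/def2-TZVP//B3LYP-D3(BJ)/def2-SVP in the gas phase. The path closes with a -94.2 kcal/mol reaction energy in electronic energy between the separate, relaxed molecules of the two sides at ωB97M-V/def2-TZVP//B3LYP-D3(BJ)/def2-SVP in the gas phase.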